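`CC(C)(C)[CH:8]=[CH2:10].C[C:5](=[O:4])[O:2][OH:3]>>CC(C)(C)[C@@H:8]1[CH2:10][O:3]1.C[C:5]([OH:4])=[O:2]`

`CC(=O)N(C)[CH:8]=[CH2:10].C[C:5](=[O:4])[O:2][OH:3]>>CC(=O)N(C)[C@@H:8]1[CH2:10][O:3]1.C[C:5]([OH:4])=[O:2]`

Each of the two reactions drawn here, read from left to right, is an epoxidation of an alkene by a peracid (the Prilezhaev reaction).

The single change sits on C8: in the tert-butyl member the alkene carbon C8 carries a tert-butyl group, joined through its quaternary carbon, and in the acetyl(methyl)amino member it carries an acetyl(methyl)amino group, joined through nitrogen, which also bears a methyl and an acetyl group. C10, the other alkene carbon, is a methylene end in both members. The oxidant in both is peracetic acid: C5 bears a methyl group, has a double bond to O4 and a single bond to O2, and O2 is bonded to O3, which bears H3. Everything that reacts is the same in the two members. C10-O3 and C8-O3 form, O3-O2 and O3-H3 break, and H3-O4 forms. C10-C8 drops to a single bond, C5-O4 drops to a single bond, and O2-C5 rises to a double bond. The changed group therefore stands directly on an atom that gains a bond. The products are an epoxide, a three-membered ring of two carbons and one oxygen that keeps the changed group, and acetic acid.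

The zero of both barriers is the separated molecules; each structure is the one optimised in the gas phase, and the solvent model is laid on it by a single point; the kind of energy and the level stay the same throughout: electronic energy, at B3LYP-D3(BJ)/def2-SVP; a gap is called only where it is larger than 1.0 kcal/mol.

The barriers in the gas phase are 10.8 kcal/mol for the tert-butyl member and 7.8 kcal/mol for the acetyl(methyl)amino member, a gap of 3.0 kcal/mol with the acetyl(methyl)amino member as the lower.

In a conductor-like polarizable continuum model of toluene the calculation gives 10.1 kcal/mol for the tert-butyl member and 7.5 kcal/mol for the acetyl(methyl)amino member, a gap of 2.6 kcal/mol with the acetyl(methyl)amino member as the lower.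

Going from the gas phase to the conductor-like model of toluene, the barrier of the tert-butyl member moves by -0.7 kcal/mol, that of the acetyl(methyl)amino member by -0.3 kcal/mol; with its sign, as the acetyl(methyl)amino member's barrier less the tert-butyl member's, the gap reads -3.0 kcal/mol and then -2.6 kcal/mol: a move of 0.4 kcal/mol.

Across 549 counted pairs of 402 reactions in this class, a gap moves by 0.3 kcal/mol in the median where a barrier moves by 0.8 kcal/mol (sizes alone), and by 0.7 kcal/mol or less in eight pairs of ten; where the gap is called in the gas phase, in 388 pairs, the order holds in the conductor-like model of toluene in 357, turns in none and is too close to call in 31; this pair is among those counted.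

With a further pair of the class in view, carry the gap over from the gas phase to the conductor-like model of toluene unchanged and allow 0.7 kcal/mol, which covers eight cases of ten; the barriers themselves move at least twice as far: 0.8 kcal/mol in the median against 0.3 kcal/mol; these numbers leave aside how near the continuum model comes to the truth.

With 0.4 kcal/mol, the move of this pair's gap lies within the 0.7 kcal/mol that eight of ten keep; and the order stands: the lower barrier is the acetyl(methyl)amino member's in the gas phase and in the conductor-like model of toluene.

How often such an estimate holds was counted on some computed cases of the class; for further cases it may hold less often.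

Outside that comparison, on the same geometries, ωB97M-V/def2-TZVP gives gas-phase barriers of 22.8 kcal/mol for the tert-butyl member and 20.6 kcal/mol for the acetyl(methyl)amino member, though it may overshoot there.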